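`[Au+:4]<-1(<-[C:5](c2c(ccc(c2)[C@]23C[C@@H](C(=O)N(CCC)C3=O)C2)[NH2:2])#[C:3]1C)<-[P:1](C)(C)C`

A: What stays the same on both sides of this step?

B: The benzene ring comes through intact, along with the bridged imide whose bridgehead carbon sits on that ring, and the propyl group on the imide nitrogen. The methyl group on C3 stays in place, and N2 keeps its two hydrogens.

A: Then show me the step.

B: Here it is: `[Au+:4]<-1(<-[C:5](c2c(ccc(c2)[C@]23C[C@@H](C(=O)N(CCC)C3=O)C2)[NH2:2])#[C:3]1C)<-[P:1](C)(C)C>>[Au:4](<-[P:1](C)(C)C)[C:5]1c2cc([C@]34C(N(CCC)C([C@@H](C4)C3)=O)=O)ccc2[NH2+:2][C:3]=1C`. The source of both energies and geometries is OrbMol v2, which is a neural network potential.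

A: What sits on the metal?

B: In the starting complex Au4 bears trimethylphosphine. Its other partner in the starting form is the alkyne C5-C3, held side-on. C5 stands on the benzene ring, and the amine nitrogen N2 stands on the neighbouring ring carbon.

A: Which atoms move?

B: As drawn, C3-N2 forms while Au4-C3 breaks. The final drawing has an indole frame, with Au4 on C5 and phosphorus P1 still on Au4. The step is the closure of a five-membered ring by a neighbouring heteroatom on a gold-bound alkyne.

A: Does the drawing settle the overall charge?

B: The system bears a single positive charge, and the counterion was left out.

A: How does the gold travel along the alkyne?

B: Before the step the angle Au4-C5-C3 is 75°, at the saddle point 112°, after the step 126°. Au4-C5 goes from 2.31 Å before the step to 2.11 Å at the saddle and to 2.07 Å after the step. Au4-C3 passes from 2.31 Å through 2.84 Å in the transition structure to 3.06 Å.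

A: How far is N2 from C3 when the system crosses over?

B: C3-N2 moves from 2.33 Å in the transition structure to 1.52 Å after the step.

A: And what happens to the link between the alkyne carbons?

B: C5-C3 is 1.22 Å before the step, 1.26 Å in the transition structure and 1.33 Å after the step.

A: Does phosphorus line up with the gold and C5?

B: The angle P1-Au4-C5 moves from 167° in the transition structure to 179° after the step.

A: How high is the barrier?

B: OrbMol v2 was fitted to ωB97M-V/def2-TZVPD, and a small network trained at that level on similar steps corrected the electronic energies.

A: Where do you set the zero?

B: Barriers count from the starting form, in gas-phase electronic energy, except where stated. The step carries an 18.5 kcal/mol barrier in electronic energy. The barrier rests on one initial conformer.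

A: And what about the free energy?

B: Beside it stands a barrier that comes to 18.3 kcal/mol in free energy (298 K, one atmosphere, low modes after Grimme). The thermal terms stem from the uncorrected potential.

A: What does the saddle point look like from the indole side?

B: The tally there reads 21.4 kcal/mol in electronic energy for the reverse step.

A: Where does the step end up?

B: Counted from the start, the final form is 2.9 kcal/mol lower in electronic energy. In free energy at 298 K the end lies at 0.3 kcal/mol against the start. Zero-point energy is left out of the electronic energies.

A: What about the steps on either side of this one?

B: Just this step of the cycle was calculated.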